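`C[C-:3]=[N+:8]=[N:4][CH2:6][CH3:7]`

Note to self on the bonds. C7-C3 forms and C7-C6 breaks: the methyl carbon C7 leaves the methylene carbon C6 and ends up on C3. The step as drawn is `C[C-:3]=[N+:8]=[N:4][CH2:6][CH3:7]>>C[C:3](=[N:8][N:4]=[CH2:6])[CH3:7]`.

In the reactant `C[C-:3]=[N+:8]=[N:4][CH2:6][CH3:7]`, C3 carries the formal negative charge and N8 the formal positive one. N4 bears the ethyl group, whose two carbons are C6 and C7. In the product `[CH2:6]=[N:4][N:8]=[C:3](C)[CH3:7]`, both formal charges are gone, C3 holds two methyl groups, and C6 is a terminal methylene carbon. C6-N4 rises to a double bond, and N8-N4 drops to a single bond. C3-N8 is drawn double on both sides, and I leave it at that.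

At the saddle point the reacting atoms C3, N8, N4, C6 and C7 form a ring of five atoms. The saddle point and the minima on both sides of it were optimised at B3LYP-D3(BJ)/def2-SVP; every other level is a single point on those geometries.

Questions I want answered. How high is the barrier for moving a methyl group across this ring? What does the dispersion term do to that number? What does going to ωB97M-V/def2-TZVP do to it? How does the reaction energy come out at each level?

Convention before any energy: unless something else is named, an energy here is an electronic energy at B3LYP-D3(BJ)/def2-SVP in the gas phase, and a barrier is counted from the minimum at the reactant end of the path.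

Shifts come next, ahead of the barriers. For the dispersion term, at B3LYP-D3(BJ)/def2-SVP, in electronic energy, the D3(BJ) dispersion term lowers the barrier, counted from the minimum at the reactant end of the path, by 1.7 kcal/mol. For the other level, set against B3LYP-D3(BJ)/def2-SVP, ωB97M-V/def2-TZVP//B3LYP-D3(BJ)/def2-SVP lowers the barrier, counted from the minimum at the reactant end of the path, by 3.4 kcal/mol, both in electronic energy in the gas phase.

Now the barriers themselves: on the geometries optimised at B3LYP-D3(BJ)/def2-SVP, the saddle point's and those of the minima on both sides, the barrier in electronic energy above the minimum at the reactant end of the path in the gas phase comes to 57.9 kcal/mol at B3LYP-D3(BJ)/def2-SVP, 59.6 kcal/mol at B3LYP/def2-SVP and 54.5 kcal/mol at ωB97M-V/def2-TZVP.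

Reaction energies, same order of levels. The geometry's own level yields a -26.0 kcal/mol reaction energy in electronic energy between the minima at the two ends of the path at B3LYP-D3(BJ)/def2-SVP in the gas phase. With the dispersion term left out, the calculation gives a -25.1 kcal/mol reaction energy in electronic energy between the minima at the two ends of the path at B3LYP/def2-SVP//B3LYP-D3(BJ)/def2-SVP in the gas phase. The remaining single point comes out as a -32.0 kcal/mol reaction energy in electronic energy between the minima at the two ends of the path at ωB97M-V/def2-TZVP//B3LYP-D3(BJ)/def2-SVP in the gas phase.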